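Start with what sits on the carbons that will react. In `Cl[C:8]([CH:9]=[CH2:5])=[CH2:7]` a chlorine stands on C8, the inner carbon of the C8-C7 double bond, and C7 is a methylene end right beside that carbon. C9 bears one hydrogen and links C8 to C5, the other methylene end. In `N#C[C:1](C#N)=[CH2:3]` two cyano groups stand on C1, and C3 is a bare methylene end.

Which ends can join? Two bonds form on either path, and the two paths differ in how the ends pair up. On the para path, drawn as `Cl[C:8]([CH:9]=[CH2:5])=[CH2:7].N#C[C:1](C#N)=[CH2:3]>>N#C[C:1]1(C#N)[CH2:5][CH:9]=[C:8](Cl)[CH2:7][CH2:3]1`, C5-C1 and C7-C3 form and the product is `N#CC1(C#N)CC=C(Cl)CC1`. On the meta path, drawn as `Cl[C:8]([CH:9]=[CH2:5])=[CH2:7].N#C[C:1](C#N)=[CH2:3]>>N#C[C:1]1(C#N)[CH2:7][C:8](Cl)=[CH:9][CH2:5][CH2:3]1`, C5-C3 and C7-C1 form and the product is `N#C[C:1]1(C#N)[CH2:3][CH2:5][CH:9]=[C:8](Cl)[CH2:7]1`. Each product has a six-membered ring. In the para product C8 stands across the ring from C1, and in the meta product C7 alone separates C8 from C1. On both paths C9-C8 rises to a double bond as drawn, while C5-C9, C8-C7 and C1-C3 each drop to a single bond.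

Which pairing should come with the lower barrier? The forecaster reasoned that the two cyano groups would draw the empty orbital toward C3 and leave C1 reluctant to bond. It reasoned that the new bond at C3 would be the more important one and should go to the most nucleophilic terminus. The forecaster thought that the lone-pair push of the chlorine would reach C7 and do comparatively little for C5. The best match should then be C7 with C3 and C5 with C1, the para pairing. The meta pairing would go against the polarization of the two partners and, the forecaster mistakenly thought, would bring the two most substituted carbons into contact, though it joins C1 to the methylene end C7, not to C8. The forecaster expected that the para path would have the lower barrier. It also guessed a figure for the gap between the two barriers.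

What follows is electronic energy at ωB97M-V/def2-TZVP on geometries from B3LYP-D3(BJ)/def2-SVP in the gas phase, with each barrier counted from the separated molecules, wherever nothing else is named. On the order of the two paths, the blind forecast that the para path would have the lower barrier holds: the barrier in electronic energy above the separated molecules at ωB97M-V/def2-TZVP//B3LYP-D3(BJ)/def2-SVP in the gas phase on the meta path, 16.1 kcal/mol, is higher than that on the para path, 13.8 kcal/mol. The blind forecast of 1.2 kcal/mol for the gap by which the para path would lie below the other, both barriers taken in electronic energy above the separated molecules at ωB97M-V/def2-TZVP//B3LYP-D3(BJ)/def2-SVP in the gas phase, came out 1.1 kcal/mol too small, which counts as a hit.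

How do the two barriers stand from their common zero? In the calculation, the barrier in electronic energy above the separated molecules at ωB97M-V/def2-TZVP//B3LYP-D3(BJ)/def2-SVP in the gas phase of the meta path lies 2.3 kcal/mol above that of the para path. The para path is favoured over the meta path, of the paths computed.

What do the two saddle points look like? At each one the reacting atoms form a ring of six atoms. The para structure has lengths of 2.80 Å for C5-C1 and 1.99 Å for C7-C3 at the para transition state. By bond order is meant the Wiberg bond order in the IAO basis, at B3LYP-D3(BJ)/def2-SVP. At the para transition state, C7-C3 is further along than C5-C1, and on average the two forming bonds stand at 32% of their change in bond order at the para transition state.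

The meta structure comes next, with lengths of 2.02 Å for C5-C3 and 2.61 Å for C7-C1 at the meta transition state. C5-C3 is further along than C7-C1 at the meta transition state, and on average the two forming bonds stand at 35% of their change in bond order at the meta transition state.

How do the two structures compare in overall progress? The mean share of their change in bond order that the two forming bonds have made at the para transition state, 32%, and that at the meta transition state, 35%, are about the same. And in the balance between the two forming bonds? The synchronicity at the meta transition state, 0.60, is larger than that at the para transition state, 0.46.

Where do the saddle points stand along their paths? The transition state is early in both paths.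

What of the two products? The reaction energy in electronic energy between the separate, relaxed molecules of the two sides at ωB97M-V/def2-TZVP//B3LYP-D3(BJ)/def2-SVP in the gas phase on the para path, -48.0 kcal/mol, and that on the meta path, -47.5 kcal/mol, are about the same.

One question remains: how do the barriers look with the method that supplied the geometries? The barrier in electronic energy above the separated molecules at B3LYP-D3(BJ)/def2-SVP in the gas phase on the para path, 6.5 kcal/mol, is lower than that on the meta path, 9.3 kcal/mol.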